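A: Start with what is drawn: `CC(=O)OCC[C:8](CCOC(C)=O)=[O+:3][O-:5]>>CC(=O)OCC[C:8]1(CCOC(C)=O)[O:3][O:5]1`. On the left, C8 carries two identical chains. Each runs from C8 through two methylene groups to the oxygen of an ester group. C8 is also double-bonded to O3, which bears the formal positive charge, and O3 is bonded to O5, which bears the formal negative charge.

B: So the ester groups sit two methylene groups away from C8, and neither touches O3 or O5. On the right both chains are still on C8, and the ester groups are drawn alike on both sides. What remains is the three atoms C8, O3 and O5.

A: Right. C8-O5 forms, and C8-O3 drops to a single bond. The two oxygens stay bonded to each other, and the right side carries no formal charges. C8 has three neighbours on the left and four on the right, O5 one on the left and two on the right. The product as drawn holds a three-membered ring. The step drawn here, read from left to right, is a closure of a carbonyl oxide to a dioxirane.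

B: Then the numbers need a footing.

A: Barriers are counted from the minimum at the reactant end of the path; unless something else is named they are given in electronic energy, in the gas phase, at B3LYP-D3(BJ)/def2-SVP. By bond order is meant the Wiberg bond order in the IAO basis. The path has a single stage.

B: Where does the transition state lie?

A: The transition state lies at 1% of the stretch of the path in which the bonds change.

B: How high is the barrier?

A: The calculation gives a 23.3 kcal/mol barrier in electronic energy above the minimum at the reactant end of the path at B3LYP-D3(BJ)/def2-SVP in the gas phase. Beside it stands a 20.3 kcal/mol barrier in electronic energy above the minimum at the reactant end of the path at ωB97M-V/def2-TZVP//B3LYP-D3(BJ)/def2-SVP in the gas phase.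

B: How far has the bond change come at the transition state?

A: Judged by how far the bond change has come at the transition state, 6% (under 40% early, over 60% late), the transition state is early; the per cent of the stretch says where it lies on the way, which is another measure.

B: Now take C8-O5, the new bond.

A: 1% into the stretch of the path in which the bonds change, the electronic energy at B3LYP-D3(BJ)/def2-SVP in the gas phase stands at 23.3 kcal/mol above the minimum at the reactant end of the path; C8-O5 is 2.04 Å long (bond order 0.33).

B: At which point of the stretch does C8-O5 reach the middle of its change?

A: C8-O5 reaches half of its change at 41% of the stretch of the path in which the bonds change.

B: And C8-O5 further along the path?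

A: 73% into the stretch of the path in which the bonds change, the electronic energy at B3LYP-D3(BJ)/def2-SVP in the gas phase stands at 2.3 kcal/mol above the minimum at the reactant end of the path; C8-O5 is 1.63 Å long (bond order 0.78). At 73% of that stretch the path is not yet at its end: the energy there lies 21.8 kcal/mol above the minimum at the product end of the path. The step carries a reaction energy of -19.5 kcal/mol in electronic energy between the minima at the two ends of the path at B3LYP-D3(BJ)/def2-SVP in the gas phase.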